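`[N-:6]=[N+:5]=[O:1].CCOC(=O)[CH:8]=[C:7](C)C`

Start with the ring of five atoms in which the bonds change, O1, N5, N6, C8 and C7, and read it from the reaction as drawn: `[N-:6]=[N+:5]=[O:1].CCOC(=O)[CH:8]=[C:7](C)C>>CCOC(=O)[C@H:8]1[N:6]=[N:5][O:1][C:7]1(C)C`. The step drawn here, read from left to right, is a 1,3-dipolar cycloaddition of nitrous oxide to an alkene. What do you have on the left? Nitrous oxide, `[N-:6]=[N+:5]=[O:1]`, is a chain of three atoms running from N6 through N5 to O1, with a formal negative charge on N6 and a formal positive charge on N5. The alkene, `CCOC(=O)[CH:8]=[C:7](C)C`, is an ethyl ester with its double bond between C7 and C8. What sits on those two carbons? C8 carries the ester group and one hydrogen, and C7 carries two methyl groups. And on the right? You find one molecule, `CCOC(=O)[C@H:8]1[N:6]=[N:5][O:1][C:7]1(C)C`, with no formal charges left and with C8 drawn as a stereocentre of one defined configuration. Which bonds are new? There are two: O1-C7 forms at the oxygen end of the chain, and N6-C8 forms at its nitrogen end. What is gone? You lose two double bonds as drawn: O1-N5 drops to a single bond, and C7-C8 drops to a single bond. Geometries, harmonic frequencies and energies are all computed at B3LYP-D3(BJ)/def2-SVP in the gas phase; both reaction energies are differences between the separate, relaxed molecules of the two sides, product side less reactant side; in this class two molecules become one; 298.15 K, every species an ideal gas at 1 atm. In electronic energy the reaction energy is -3.1 kcal/mol, in free energy 11.6 kcal/mol: this step's correction comes to +14.7 kcal/mol. +13.0 kcal/mol is the entropy term by itself: two freely moving molecules have become one, which trades translation and rotation for vibration; the remaining +1.7 kcal/mol of the correction comes from zero-point energy and thermal enthalpy. For the 22,021 computed steps of whatever class in which two molecules become one, the largest with 28 non-hydrogen atoms, the corrections have their median at +18.1 kcal/mol; +16.1 kcal/mol to +19.7 kcal/mol holds four in five; for a similar step of a class not counted here: add 18.1 kcal/mol to its electronic reaction energy; margin 2.0 kcal/mol. That margin comes from the classes counted, most of them cycloadditions, and does not hold for every class: many steps that join two molecules add only about 15 kcal/mol. Set apart as this class, 152 counted steps show a median correction of +14.3 kcal/mol, with +13.6 kcal/mol to +15.3 kcal/mol for four in five; this step lies inside that range. With the class known, add 14.3 kcal/mol to a further step's electronic reaction energy to get the one in free energy, with a margin of 1.0 kcal/mol, that range's farthest reach from its median; what the margin covers is the correction's spread, not the error of a reaction energy. Here the rule by the count of molecules yields 15.0 kcal/mol and the calculation 11.6 kcal/mol: a gap of 3.4 kcal/mol, outside that rule's margin of 2.0 kcal/mol. With the class known, -3.1 kcal/mol plus 14.3 kcal/mol comes to 11.2 kcal/mol, which leaves 0.4 kcal/mol to the computed 11.6 kcal/mol, inside the class's margin of 1.0 kcal/mol; of the two the class's rule lands nearer.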